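Look first at the groups on and next to the reacting atoms in this step: `CN(C)C(=O)[CH2:4][C:2](C)(C)[N+:5](=[O:9])[O-:1]>>CN(C)C(=O)[CH:4]=[C:2](C)C.[N:5](=[O:9])[OH:1]`. As drawn, from left to right, this step is a five-centre loss of nitrous acid from a nitroalkane. What sits on C2? Two methyl groups, the nitro group through C2-N5, and C4 as its fourth neighbour. And on C4? Two hydrogens, one of them named H4, and the carbonyl carbon of the dimethylamide group, besides C2. Inside the nitro group, N5 bears the formal positive charge, O9 is drawn with a double bond to N5, and O1 is drawn with a single bond to N5 and the formal negative charge. What do you find on the right? Two separate molecules. One is the unsaturated amide `C[C:2](C)=[CH:4]C(=O)N(C)C`. The other is nitrous acid, `[O:9]=[N:5][OH:1]`, with no formal charge on N5 or O1. Which bonds are new, and which are gone? H4 passes from C4 to O1: H4-O1 forms and H4-C4 breaks. C2-N5 breaks too, and the nitrogen leaves the carbon skeleton with both its oxygens. C4-C2 rises to a double bond. One set of geometries, optimised at B3LYP-D3(BJ)/def2-SVP, serves both levels; each reaction energy is taken between the separate, relaxed molecules of the two sides; all energies are electronic energies in the gas phase. At B3LYP-D3(BJ)/def2-SVP this step's reaction energy is 25.7 kcal/mol; at ωB97M-V/def2-TZVP it is 21.4 kcal/mol; that is a shift of -4.3 kcal/mol. Among the 94 steps counted for this class, the median shift is -5.3 kcal/mol and eight of ten fall between -6.1 kcal/mol and -4.4 kcal/mol; this step, not one of those counted, lies over that span. As to a further step of the class, the estimate of the reaction energy at ωB97M-V/def2-TZVP is the value at B3LYP-D3(BJ)/def2-SVP less 5.3 kcal/mol; 0.9 kcal/mol is the margin, as far as that span reaches from the median; the margin tells how well the one level can stand in for the other in this class, not how accurate either is. For this step the rule yields 25.7 kcal/mol less 5.3 kcal/mol, that is 20.4 kcal/mol, where ωB97M-V/def2-TZVP gives 21.4 kcal/mol; the two values lie 1.0 kcal/mol apart, outside the margin; if the 5.3 kcal/mol is left out, the gap comes to 4.3 kcal/mol.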